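Two bonds are at stake in `COC/[CH:8]=[O+:9]/[BH-:4](C)C>>COC[CH2:8][O:9][B:4](C)C`: H4-C8 forms and B4-H4 breaks. As drawn, from left to right, this step is a hydride shift from boron to carbon in the Lewis adduct of a borane and a carbonyl compound.

Look at what the drawing puts around these atoms. B4 carries H4 and two methyl groups and is joined to O9, and the formal negative charge stands on B4. O9 carries the formal positive charge and is double-bonded to C8. C8 has a hydrogen of its own and a methylene group, which leads on to a methoxy group. Now read the right-hand side. C8 has two hydrogens, B4 keeps its two methyl groups and O9, and neither B4 nor O9 has a formal charge. C8-O9 drops to a single bond. B4 and C8 are both bonded to O9, and H4 has to pass from the one to the other.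

That leaves you with some open questions. How far apart are H4 and C8 at the saddle point? How much of the B4-H4 bond is left there? What happens at O9 meanwhile? And what does the step cost?

Begin with the geometry. In the calculation, the reactant has B4-H4 measuring 1.23 Å at the reactant end of the path. The optimised saddle point has lengths of 1.94 Å for H4-C8 and 1.26 Å for B4-H4 at the transition state.

To go from distances to progress, you need one convention: the charges are IAO charges and the bond orders are of Wiberg's kind, in the IAO basis, at B3LYP-D3(BJ)/def2-SVP. How far has each bond come? H4-C8 stands at 10% of its change in bond order at the transition state, and B4-H4 stands at 15% of its change in bond order. Where does that place the saddle point between reactant and product? The two forming and breaking bonds have made 12% of their change in bond order on average, and the transition state is early. Along the path the bonds change in one stage.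

Now turn to the two bonds at O9. The saddle point shows a C8-O9 bond order of 1.53 at the transition state and a B4-O9 bond order of 0.41.

What charge does the migrating atom carry? The reactant has H4 with a charge of -0.07 e at the reactant end of the path, and the saddle point has H4 with a charge of -0.03 e at the transition state.

Next, the motion across the saddle point, which has a single imaginary frequency of 343i cm-1. Which bond does that mode stretch? H4-C8 makes up 98% of the stretching of the two forming and breaking bonds in the imaginary mode, and B4-H4 makes up 2% of the stretching of the two forming and breaking bonds in the imaginary mode.

That brings you to the cost. Unless something else is named, an energy here is a free energy (low modes after Grimme, 1 atm) at M06-2X/def2-TZVP on geometries from B3LYP-D3(BJ)/def2-SVP in the gas phase, and a barrier is counted from the minimum at the reactant end of the path. How high is the climb? The calculation puts it at a 9.7 kcal/mol barrier in free energy (low modes after Grimme, 1 atm) above the minimum at the reactant end of the path at M06-2X/def2-TZVP//B3LYP-D3(BJ)/def2-SVP in the gas phase.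

And where does the step end? The two ends of the step are separated by a reaction energy in free energy (low modes after Grimme, 1 atm) between the minima at the two ends of the path at M06-2X/def2-TZVP//B3LYP-D3(BJ)/def2-SVP in the gas phase that comes to -46.8 kcal/mol.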